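`[Pd:6]<-1([Br:3])(<-[CH2:1]=[CH:4]1C#N)([c:2]1cccc(/C=N/N/C(=N/[H])N)c1OCc1ccc(Cl)cc1)<-[C:5]1N(CCN1c1c(cc(C)cc1C)C)c1c(C)cc(cc1C)C`

The organic partner is an aryl ring bonded to Pd6 through C2, and beside it on the metal lies acrylonitrile, held side-on through C1 and C4: `[Pd:6]<-1([Br:3])(<-[CH2:1]=[CH:4]1C#N)([c:2]1cccc(/C=N/N/C(=N/[H])N)c1OCc1ccc(Cl)cc1)<-[C:5]1N(CCN1c1c(cc(C)cc1C)C)c1c(C)cc(cc1C)C>>[Pd:6]<-1<-2(<-[C:5]3N(c4c(cc(C)cc4C)C)CCN3c3c(C)cc(C)cc3C)([C@@H:4]([CH2:1][c:2]13c(c(/C=N/N/C(N)=N/[H])cc[cH]23)OCc1ccc(Cl)cc1)C#N)[Br:3]`. What happens here is the shift of an aryl carbon from palladium to a bound alkene. The ring bears a chlorobenzyl ether on the carbon beside C2, and the next ring carbon bears an amidinohydrazone. At the start Pd6 bears a dimesityl imidazolidinylidene carbene and bromide. The origin of both geometries and energies is OrbMol v2, which is a neural network potential. As drawn, C2-C1 forms, Pd6-C1 breaks and Pd6-C2 loosens. The end structure is an alkyl on Pd6 through C4, which keeps its nitrile, with the carbene and Br3 still on the metal. On Pd6, C2 lies opposite Br3 at the start and C4 opposite C5 at the end; forms with the ligands rearranged were left out. At the start the alkene already lies in the plane of the other ligands, and the cost of turning it from an upright form is not counted. At the end the ring that moved is held side-on by Pd6, through C2 and a neighbouring carbon, drawn as two arrows.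

The forecaster saw the structures, the type of step, the method and a remark on the start, but no number. The forecaster had C2 migrate to the unsubstituted end C1, leaving the metal on C4, and it reasoned that this suited the polarised alkene, with C1 the electrophilic end and the nitrile stabilising the carbon that kept the metal. It judged that the electron-poor alkene started well bound, which counted slightly against the step, but that its low-lying acceptor orbital helped the aryl group attack and outweighed that effect. It reasoned that a neutral complex with a strongly donating carbene was less electrophilic than a cationic analogue, and it expected a moderate barrier rather than a very low one, with some relief as the aryl group left the crowded square plane. The forecaster judged the exchange of an alkene pi bond and a metal-aryl bond for a carbon-carbon sigma bond and a metal-alkyl bond clearly favourable, and it held the exotherm moderate, since side-on contact through C2 only partly filled the vacant site. For the saddle point it expected a typical four-centre insertion, with Pd6-C2 only modestly stretched, as the aryl group kept its contact with the metal while migrating.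

The calculation begins here with the atoms in motion. C2-C1 moves from 2.71 Å at the start to 1.98 Å in the transition state and to 1.51 Å at the end; for C2-C1 in the transition state the guess came to 2.02 Å, 0.04 Å too long. At the start Pd6-C2 is 2.03 Å, at the saddle point 2.12 Å, and the guess of 2.10 Å for Pd6-C2 in the transition structure was 0.02 Å too short. Pd6-C1 passes from 2.38 Å at the start to 2.30 Å at the saddle and to 2.79 Å at the end. At the saddle point C4-C1 reads 1.43 Å; it is 1.35 Å at the start and 1.53 Å at the end. Pd6-C4 passes from 2.11 Å at the transition state to 2.06 Å at the end. The remaining distances follow the other ligands on the metal. Pd6-C5 passes from 2.01 Å through 2.07 Å at the saddle to 2.13 Å. OrbMol v2 was fitted to ωB97M-V/def2-TZVPD; a small network trained at this level on like steps corrected its electronic energies. Pd6-Br3 is 2.54 Å at the start, 2.48 Å at the saddle and 2.45 Å at the end. Barriers are counted from the starting minimum, as gas-phase electronic energy, unless noted. This step has an activation barrier of 8.8 kcal/mol in electronic energy. The barrier rests on one starting conformer. The forecast of 15.0 kcal/mol for the barrier in electronic energy came out 6.2 kcal/mol too high. The saddle point carries 8.6 kcal/mol as the free energy of activation at 298 K and one atmosphere (low modes treated after Grimme). The correction enters the electronic energy only, and the thermal terms are the potential's own. The step ends 14.8 kcal/mol below its start in electronic energy, and the forecast of -12.0 kcal/mol for end minus start in electronic energy was 2.8 kcal/mol too high. In free energy at 298 K, the end minus the start is -14.9 kcal/mol. Only this step of the cycle was computed.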